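Bonds to make and break, read from the drawing `CCN=[C:6]=[N:7]CC.[O:1]=[CH:8][OH:9]>>CC/N=[C:6](/[NH:7]CC)[O:1][CH:8]=[O:9]`: N7-H9 and C6-O1 are new on the product side, and O9-H9 is gone. The step drawn here, read from left to right, is an addition of a carboxylic acid to a carbodiimide over a ring of six, giving the O-acylisourea. Two molecules stand on the left. The first, `CCN=[C:6]=[N:7]CC`, is diethylcarbodiimide: a chain of nitrogen, carbon and nitrogen joined by two double bonds, with C6 in the middle and an ethyl group on each nitrogen, N7 being one of the two. The second, `[O:1]=[CH:8][OH:9]`, is formic acid: C8 carries a hydrogen, the doubly bonded oxygen O1 and the hydroxyl oxygen O9, and O9 holds H9. One molecule stands on the right, `CC/N=[C:6](/[NH:7]CC)[O:1][CH:8]=[O:9]`. H9 passes from O9 to N7, and O1 is now bonded to C6. N7-C6 drops to a single bond. O1-C8 drops to a single bond, and C8-O9 rises to a double bond. In the product, C6 carries O1, N7 and the other nitrogen, the one it is double bonded to. N7 carries C6, its ethyl group and the former H9. C8 carries its hydrogen, O1 by a single bond and O9 by a double bond, a formyl group on O1.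

The comparison is of electronic energies in the gas phase; a reaction energy is the difference between the separate, relaxed molecules of the two sides; the two levels differ in how the energy is computed, not in the structures: the geometries are those of B3LYP-D3(BJ)/def2-SVP. At M06-2X/def2-TZVP this step's reaction energy is -17.0 kcal/mol; at ωB97M-V/def2-TZVP it is -17.7 kcal/mol; the shift is -0.7 kcal/mol. For this class (71 counted steps), the median shift is -1.1 kcal/mol, with eight of ten between -1.4 kcal/mol and -0.8 kcal/mol; this step, not one of those counted, lies over that span. As to a further step of the class, the class's rule gives that step's reaction energy at ωB97M-V/def2-TZVP as the one at M06-2X/def2-TZVP less 1.1 kcal/mol, with a margin of 0.3 kcal/mol, as far as that span reaches from the median; that margin is on the change of level alone. On this step: -17.0 kcal/mol less 1.1 kcal/mol gives -18.1 kcal/mol, against -17.7 kcal/mol at ωB97M-V/def2-TZVP, 0.4 kcal/mol away, outside the margin; the rule aside, 0.7 kcal/mol separates the value at M06-2X/def2-TZVP from the value at ωB97M-V/def2-TZVP.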